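Study notes, sultine pair, to keep side by side:

`N#CC[C@@H:8]1[CH:7]=[CH:6][CH2:3][S@:1](=O)[O:2]1>>N#CC/[CH:8]=[CH:7]/[CH:6]=[CH2:3].O=[S:1]=[O:2]`

`O=[N+]([O-])c1cccc([C@H:8]2[CH:7]=[CH:6][CH2:3][S@@:1](=O)[O:2]2)c1>>O=[N+]([O-])c1cccc(/[CH:8]=[CH:7]/[CH:6]=[CH2:3])c1.O=[S:1]=[O:2]`

The two reactions drawn here belong to one class: read from left to right, each is a retro-hetero-Diels-Alder loss of sulfur dioxide from a sultine to a diene.

One thing differs between the cyanomethyl member and the 3-nitrophenyl member: the group on C8. In the cyanomethyl member, C8 carries a methylene that bears a cyano group; in the 3-nitrophenyl member, C8 is bonded directly to a benzene ring, with the nitro group meta to that attachment. The rest of the skeleton is shared. Each reactant has a ring of six atoms, running S1, O2, C8, C7, C6, C3 and back to S1, with a double bond at C6-C7 and one further oxygen doubly bonded to S1 outside the ring. C8 is a ring carbon with one hydrogen, joined to O2 and C7 as well as to the group. Note for later: the group sits directly on a reacting atom, C8 being one end of a bond that breaks.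

Two bonds break in both members: C3-S1 and C8-O2. No bond forms between atoms that were apart. In the carbon chain, C3-C6 rises to a double bond, C7-C8 rises to a double bond, and C6-C7 drops to a single bond. O2-S1 rises to a double bond.

Two molecules come out of each reaction. One is sulfur dioxide, holding S1, O2 and the oxygen from outside the ring. The other is the open-chain diene, with double bonds at C3-C6 and C7-C8, a methylene end at C3 and the group still on C8.

Every barrier below is an electronic energy at B3LYP-D3(BJ)/def2-SVP; at 1.0 kcal/mol or less a gap counts as too close to call; one set of geometries, from the gas phase, serves both media; the zero of both barriers is the reactant at its lowest located minimum.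

In the gas phase one finds a barrier of 22.1 kcal/mol for the cyanomethyl member and of 17.2 kcal/mol for the 3-nitrophenyl member; between the two lies a gap of 4.9 kcal/mol, the 3-nitrophenyl member being the lower.

In a conductor-like polarizable continuum model of toluene the barrier is 21.5 kcal/mol for the cyanomethyl member and 16.8 kcal/mol for the 3-nitrophenyl member; the 3-nitrophenyl member's is the lower by 4.7 kcal/mol.

Set against the gas phase, the conductor-like model of toluene moves the cyanomethyl member's barrier by -0.6 kcal/mol and the 3-nitrophenyl member's by -0.4 kcal/mol; the 3-nitrophenyl member's barrier less the cyanomethyl member's makes a gap of -4.9 kcal/mol before the change and of -4.7 kcal/mol after, a move of 0.2 kcal/mol.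

For the 240 pairs counted in this class, which 221 reactions make up, barriers move by 0.3 kcal/mol in the median, gaps by 0.2 kcal/mol, each taken without its sign; in eight of ten pairs the gap moves by 0.4 kcal/mol at most; where the gap is called in the gas phase, in 117 pairs, the order holds in the conductor-like model of toluene in 112, turns in none and is too close to call in 5; this pair is one of those counted.

For a further pair of this class, the estimate of the gap in the conductor-like model of toluene is the gap in the gas phase, to within 0.4 kcal/mol in eight cases of ten; the barriers themselves move somewhat further: 0.3 kcal/mol in the median against 0.2 kcal/mol, less than twice as far; the 0.4 kcal/mol comes from the spread of the gaps' moves and holds nothing of the error of the continuum model.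

With 0.2 kcal/mol, the move of this pair's gap lies within the 0.4 kcal/mol that eight of ten keep; and the order stands: the lower barrier is the 3-nitrophenyl member's in the gas phase and in the conductor-like model of toluene.

How often such an estimate holds was counted on some computed cases of the class; for further cases it may hold less often.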